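The bonds to be made and broken in `O=Cc1ccc([C:2]#[N+:4][S-:8])cc1.N#C[C:9]#[C:1]C#N>>N#C[c:9]1[c:2](-c2ccc(C=O)cc2)[n:4][s:8][c:1]1C#N` are two new ones, C2-C9 and S8-C1, and none that is lost outright. As drawn, from left to right, this step is a 1,3-dipolar cycloaddition of a nitrile sulfide to an alkyne.

What is the nitrile sulfide? It is `O=Cc1ccc([C:2]#[N+:4][S-:8])cc1`: a benzene ring with a formyl group at one carbon and, at the carbon opposite, the atom C2. C2 is joined to N4 by a triple bond and N4 to S8 by a single bond, with S8 as the open end of the chain. N4 bears the formal positive charge, S8 the formal negative charge.

What is the alkyne? It is `N#C[C:9]#[C:1]C#N`. Its triple bond C9-C1 stands in the middle of the chain, and C9 and C1 each carry one cyano group. The two ends are alike as drawn, and the labels alone tell them apart.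

What stands on the product side? One molecule, `N#C[c:1]1[s:8][n:4][c:2](-c2ccc(C=O)cc2)[c:9]1C#N`, an isothiazole with a five-membered ring. Round that ring lie C9, C2, N4, S8 and C1, with C1 closing back onto C9.

What of the two triple bonds? C2-N4 and C9-C1, both triple on the left, are ring bonds of the isothiazole on the right.

What sits at the reacting atoms in the product? The three ring carbons each bear a substituent, the formylphenyl group at C2 and a cyano group at C9 and at C1, while N4 and S8 bear none and carry no formal charge.

A reaction energy is the difference between the separate, relaxed molecules of the two sides; the geometries come from B3LYP-D3(BJ)/def2-SVP and stay the same at both levels; electronic energies in the gas phase are used throughout. For this step the calculation gives a reaction energy of -76.3 kcal/mol at B3LYP-D3(BJ)/def2-SVP and of -75.5 kcal/mol at B3LYP-D3(BJ)/def2-TZVP: the reaction energy shifts by +0.8 kcal/mol. In this class, with 396 steps counted, the median shift is +3.0 kcal/mol and eight of ten fall between +1.8 kcal/mol and +4.3 kcal/mol; among those counted, this step lies under that span. As to a further step of the class, add 3.0 kcal/mol to the value at B3LYP-D3(BJ)/def2-SVP, and the result estimates that step's reaction energy at B3LYP-D3(BJ)/def2-TZVP; 1.3 kcal/mol is the margin, as far as that span reaches from the median; what the margin covers is the shift's spread among the counted steps, not the error of either level. On this step: -76.3 kcal/mol plus 3.0 kcal/mol gives -73.3 kcal/mol, where B3LYP-D3(BJ)/def2-TZVP gives -75.5 kcal/mol; the difference, 2.2 kcal/mol, is outside the margin. B3LYP-D3(BJ)/def2-TZVP puts this step's reaction energy too high: on the same geometries ωB97M-V/def2-TZVP gives -88.6 kcal/mol.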